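The cyclopentyl member: `CO[C:6](=[CH2:5])[O:2][CH2:4][C:9]#[C:3]C1CCCC1>>CO[C:6]([CH2:5][C:3](C1CCCC1)=[C:9]=[CH2:4])=[O:2]`. The 3-cyanophenyl member: `CO[C:6](=[CH2:5])[O:2][CH2:4][C:9]#[C:3]c1cccc(C#N)c1>>CO[C:6]([CH2:5][C:3](c1cccc(C#N)c1)=[C:9]=[CH2:4])=[O:2]`. Each of the two reactions drawn here, read from left to right, is a propargyl Claisen-type [3,3]-sigmatropic rearrangement to an allene.

Same in both: the reacting chain. C5 is the methylene end of a carbon-carbon double bond to C6. C6 also carries a methoxy group and O2, and O2 leads through the methylene carbon C4 to the alkyne, C9 and then C3. Each reactant is therefore a ketene acetal with a propargyl group on one oxygen.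

Bond changes, the same for both members: C5-C3 forms and O2-C4 breaks. In the same step C6-O2 rises to a double bond, C5-C6 drops to a single bond, C4-C9 rises to a double bond, and C9-C3 drops to a double bond. The reacting atoms C5, C6, O2, C4, C9 and C3 make a ring of six atoms at the transition state.

The one change sits on C3, the alkyne carbon that takes the new bond. The cyclopentyl member has a saturated five-membered ring there, joined through one ring carbon. The 3-cyanophenyl member has a benzene ring on C3, with its cyano group further off, meta to the point of attachment.

Each product is a methyl ester: O2 is now the carbonyl oxygen on C6, the methoxy group stays there, and C5 links C6 to an allene running C3, C9, C4. C4 is the methylene end of that allene, and C3 bears the cyclopentyl or 3-cyanophenyl group.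

Both kinds of energy rest on the geometries computed at B3LYP-D3(BJ)/def2-SVP, and the harmonic frequencies are computed there too; the barriers are given at B3LYP-D3(BJ)/def2-SVP, in the gas phase, all of them; which barrier is the lower is said only for gaps over 1.0 kcal/mol; both members' barriers are counted from the reactant at its lowest located minimum; the free energies are for 298.15 K, each molecule taken as an ideal gas at 1 atm. In electronic energy the barrier is 22.0 kcal/mol for the cyclopentyl member and 20.6 kcal/mol for the 3-cyanophenyl member: the 3-cyanophenyl member has the lower barrier, by 1.4 kcal/mol. For the cyclopentyl member the barrier in free energy is 20.8 kcal/mol, for the 3-cyanophenyl member it is 21.2 kcal/mol; the gap, 0.4 kcal/mol, is too close to call. The cyclopentyl member's barrier moves by -1.2 kcal/mol from electronic energy to free energy, the 3-cyanophenyl member's by +0.6 kcal/mol: the gap (the 3-cyanophenyl member's barrier less the cyclopentyl member's) goes from -1.4 kcal/mol to +0.4 kcal/mol and so moves by 1.8 kcal/mol. Across 100 counted pairs of 73 reactions in this class, by size, the median move is 0.9 kcal/mol for a barrier and 0.6 kcal/mol for a gap, and eight gaps of ten move by 0.9 kcal/mol or less; 77 of the pairs have a gap that is called in electronic energy: in free energy the order is kept in 69 of these, turned round in none and too close to call in 8; this pair is one of those counted. Where a further pair of the class comes in, what the gap is in electronic energy serves as the estimate in free energy, and eight of ten stay within 0.9 kcal/mol of that; a barrier by itself moves by 0.9 kcal/mol in the median, more than a gap (0.6 kcal/mol) but less than twice as far; these numbers leave aside how near the harmonic treatment comes to the truth. Worked on this pair: a move of 1.8 kcal/mol, beyond the allowance of 0.9 kcal/mol; the order of the two is called in electronic energy and too close to call in free energy.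

How often such an estimate holds was counted on some computed cases of the class; for further cases it may hold less often.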